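The question is which way round `O=C=C(Cl)Cl` adds across the triple bond of `C#CC(C)(C)C(=O)C(F)(F)F`, and what the calculation gives for each of the two orientations.

Two new carbon-carbon bonds have to be made, and the labels show that they can be paired in two ways. In `O=[C:2]=[C:3](Cl)Cl`, C2 is the carbonyl carbon and C3 carries both chlorines. In `CC(C)(C(=O)C(F)(F)F)[C:9]#[CH:6]`, C9 carries the side chain with its two methyl groups and its trifluoromethyl group, and C6 carries the hydrogen. On the substituted carbon to carbonyl carbon path, C2-C9 forms and C3-C6 forms: `O=[C:2]=[C:3](Cl)Cl.CC(C)(C(=O)C(F)(F)F)[C:9]#[CH:6]>>CC(C)(C(=O)C(F)(F)F)[C:9]1=[CH:6][C:3](Cl)(Cl)[C:2]1=O`. On the unsubstituted carbon to carbonyl carbon path, C2-C6 forms and C3-C9 forms: `O=[C:2]=[C:3](Cl)Cl.CC(C)(C(=O)C(F)(F)F)[C:9]#[CH:6]>>CC(C)(C(=O)C(F)(F)F)[C:9]1=[CH:6][C:2](=O)[C:3]1(Cl)Cl`. On either path C3-C2 drops to a single bond and C9-C6 drops to a double bond. Each product holds a four-membered ring. In `CC(C)(C(=O)C(F)(F)F)[C:9]1=[CH:6][C:3](Cl)(Cl)[C:2]1=O` the ring carbonyl carbon C2 is bonded to C9, and in `CC(C)(C(=O)C(F)(F)F)[C:9]1=[CH:6][C:2](=O)[C:3]1(Cl)Cl` it is bonded to C6.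

For the bonds, bond orders are Wiberg bond orders in the IAO basis, at B3LYP-D3(BJ)/def2-SVP. Three things are open. At each transition state, how far has each new bond come? What barrier does each path have? And what sets the two transition states apart?

Begin with the substituted carbon to carbonyl carbon path. Its saddle point shows 2.82 Å for C3-C6 and 1.76 Å for C2-C9 at the transition state of the substituted carbon to carbonyl carbon path. As for the bond orders, C2-C9 has covered 51% of the way to its product bond order, and C3-C6 has covered 12% of the way to its product bond order. Now the energy of this structure, and with it the convention for all the energies that come: here the level is ωB97M-V/def2-TZVP//B3LYP-D3(BJ)/def2-SVP in the gas phase, energies are told in electronic energy and a barrier is measured from the separated molecules, save where something else is named. This path has a 10.0 kcal/mol barrier in electronic energy above the separated molecules at B3LYP-D3(BJ)/def2-SVP in the gas phase on the substituted carbon to carbonyl carbon path.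

Now the unsubstituted carbon to carbonyl carbon path, with the partners of C2 and C3 exchanged. Here the saddle point has 2.84 Å for C3-C9 and 1.81 Å for C2-C6 at the transition state of the unsubstituted carbon to carbonyl carbon path. In terms of bond order, C2-C6 has covered 46% of the way to its product bond order, and C3-C9 has covered 9% of the way to its product bond order. This path has an 8.2 kcal/mol barrier in electronic energy above the separated molecules at B3LYP-D3(BJ)/def2-SVP in the gas phase on the unsubstituted carbon to carbonyl carbon path.

Which of the two orientations does the comparison of barriers single out? The unsubstituted carbon to carbonyl carbon path is favoured over the substituted carbon to carbonyl carbon path, of the paths computed. For the size of the gap, going from the unsubstituted carbon to carbonyl carbon path to the substituted carbon to carbonyl carbon path raises the barrier in electronic energy above the separated molecules at ωB97M-V/def2-TZVP//B3LYP-D3(BJ)/def2-SVP in the gas phase by 2.5 kcal/mol, from 15.0 kcal/mol to 17.5 kcal/mol.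

Then the two transition states side by side. Within each structure, which new bond has come further? At the transition state of the unsubstituted carbon to carbonyl carbon path, C2-C6 is further along than C3-C9, and at the transition state of the substituted carbon to carbonyl carbon path, C3-C6 is less advanced than C2-C9. Where does each transition state stand along its path? The transition state is early in both paths. And how do the two products compare in energy, each taken against the starting molecules? The reaction energy in electronic energy between the separate, relaxed molecules of the two sides at ωB97M-V/def2-TZVP//B3LYP-D3(BJ)/def2-SVP in the gas phase on the unsubstituted carbon to carbonyl carbon path, -56.5 kcal/mol, and that on the substituted carbon to carbonyl carbon path, -55.5 kcal/mol, are about the same.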